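What sits on the reacting atoms? The drawing settles that: `C1CCC([c:11]2[n:8][n:3][cH:2][n:1][n:5]2)C1.CO[C:4]#[CH:9]>>CO[C:4]1=[CH:9][C@:11]2(C3CCCC3)[N:8]=[N:3][C@H:2]1[N:1]=[N:5]2`. C11 of the six-membered ring carries the cyclopentyl group and C2 carries a hydrogen, and each of them stands between two ring nitrogens. On the alkyne, C4 carries the methoxy group and C9 a hydrogen.

As drawn, from left to right, this step is a Diels-Alder reaction of an azine with an alkyne.

Which bonds have to appear? C2-C4 forms and C11-C9 forms. The drawn product has N1-N5 and N3-N8 as double bonds, and C4-C9 as a double bond too.

How high should the barrier be for this pairing? From the structures one would expect the ring to be the electron-poor component and the methoxy group to concentrate electron density on C9. The forecaster reasoned that C2 would be the more electrophilic ring carbon. It judged the drawn pairing to be electronically the less natural one. It argued that this pairing would keep the methoxy group away from the cyclopentyl group. The forecaster concluded that the barrier would stay above that of the matched alternative.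

What should the step release? The forecaster thought that two new sigma bonds would more than repay the lost pi bonds. It reasoned that losing the ring's stabilisation and building the bicyclic cage would give part of that back.

A barrier needs a convention before it can be quoted: unless the sentence names something else, read every energy as electronic energy at ωB97M-V/def2-TZVP on geometries from B3LYP-D3(BJ)/def2-SVP in the gas phase and every barrier as measured from the separated molecules. On that footing the calculation has a barrier of 16.1 kcal/mol at ωB97M-V/def2-TZVP//B3LYP-D3(BJ)/def2-SVP in the gas phase, in electronic energy, above the separated molecules. The blind forecast of 21.0 kcal/mol for the barrier in electronic energy above the separated molecules at ωB97M-V/def2-TZVP//B3LYP-D3(BJ)/def2-SVP in the gas phase turned out 4.9 kcal/mol too high.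

Does that value stay put when the method changes on the same geometries? With the saddle point and the minima on both sides kept as optimised at B3LYP-D3(BJ)/def2-SVP, the barrier in electronic energy above the separated molecules in the gas phase comes to 12.4 kcal/mol at B3LYP-D3(BJ)/def2-SVP, 11.0 kcal/mol at B3LYP-D3(BJ)/6-31G(d), 17.5 kcal/mol at ωB97X-D/6-311+G(d,p), 19.3 kcal/mol at ωB97X-D/def2-TZVP and 16.1 kcal/mol at ωB97M-V/def2-TZVP. Each alternative can also be set against the level that supplied the geometries. The first keeps the functional and changes the basis set: with B3LYP-D3(BJ)/def2-SVP as the reference, B3LYP-D3(BJ)/6-31G(d)//B3LYP-D3(BJ)/def2-SVP gives a barrier, counted from the separated molecules, that is 1.4 kcal/mol lower, in electronic energy in the gas phase. A new functional comes next: with B3LYP-D3(BJ)/def2-SVP as the reference, ωB97X-D/6-311+G(d,p)//B3LYP-D3(BJ)/def2-SVP gives a barrier, counted from the separated molecules, that is 5.1 kcal/mol higher, in electronic energy in the gas phase. The third keeps that functional with another basis set: with B3LYP-D3(BJ)/def2-SVP as the reference, ωB97X-D/def2-TZVP//B3LYP-D3(BJ)/def2-SVP gives a barrier, counted from the separated molecules, that is 6.9 kcal/mol higher, in electronic energy in the gas phase.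

What does a surrounding medium do? Two continuum treatments of one solvent come up first. Going from the gas phase to a conductor-like polarizable continuum model of acetonitrile at B3LYP-D3(BJ)/def2-SVP, in electronic energy, raises the barrier, counted from the separated molecules, by 1.1 kcal/mol. The second treatment is this: going from the gas phase to the SMD (solvation model based on density) continuum model of acetonitrile at B3LYP-D3(BJ)/def2-SVP, in electronic energy, raises the barrier, counted from the separated molecules, by 2.6 kcal/mol. A second solvent gets the same pair of treatments: going from the gas phase to a conductor-like polarizable continuum model of toluene at B3LYP-D3(BJ)/def2-SVP, in electronic energy, moves the barrier, counted from the separated molecules, by 0.7 kcal/mol: the two values count as about the same. Going from the gas phase to the SMD (solvation model based on density) continuum model of toluene at B3LYP-D3(BJ)/def2-SVP, in electronic energy, raises the barrier, counted from the separated molecules, by 2.8 kcal/mol.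

Where does the step lead? The step carries a -40.7 kcal/mol reaction energy at B3LYP-D3(BJ)/def2-SVP in the gas phase, in electronic energy, between the minima at the two ends of the path. The path also has a -43.5 kcal/mol reaction energy at ωB97M-V/def2-TZVP//B3LYP-D3(BJ)/def2-SVP in the gas phase, in electronic energy, between the minima at the two ends of the path. The calculation adds a -49.5 kcal/mol reaction energy at ωB97M-V/def2-TZVP//B3LYP-D3(BJ)/def2-SVP in the gas phase, in electronic energy, between the separate, relaxed molecules of the two sides. The blind forecast of -27.0 kcal/mol for the reaction energy in electronic energy between the separate, relaxed molecules of the two sides at ωB97M-V/def2-TZVP//B3LYP-D3(BJ)/def2-SVP in the gas phase turned out 22.5 kcal/mol too high.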